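Which bonds must be made and broken in `FC(F)(F)[C:9](/[CH:4]=[CH:10]\[CH:3]=[CH2:2])=[C:5]=[O:7]>>FC(F)(F)[C:9]1=[CH:4][CH:10]=[CH:3][CH2:2][C:5]1=[O:7]`, and where does the barrier of this step stand among its class?

The step drawn here, read from left to right, is a six-electron ring closure of a dienylketene to a cyclohexa-2,4-dienone.

One bond has to be made, C5-C2, and none has to be broken outright. C9-C4 rises to a double bond and C10-C3 rises to a double bond. C5-C9 drops to a single bond, C4-C10 drops to a single bond and C3-C2 drops to a single bond.

The reactant is an open chain with a ketene at one end and a methylene end at the other. C5 is the central ketene carbon, double-bonded to O7 and to C9. C9 bears the trifluoromethyl group and C4. C4, C10 and C3 each bear one hydrogen, and C2 bears two. The double bond between C4 and C10 is drawn cis, with C9 and C3 on the same side.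

The product has a new six-membered ring of C5, C9, C4, C10, C3 and C2. In it C5 is a ketone carbon bearing O7, C2 is a methylene carbon, and C9 keeps the trifluoromethyl group.

Counted from the reactant at its lowest located minimum: electronic energies, gas phase, geometries from B3LYP-D3(BJ)/def2-SVP throughout. At B3LYP/def2-SVP this step's barrier is 11.7 kcal/mol, at B3LYP-D3(BJ)/def2-SVP 9.9 kcal/mol: a move by -1.8 kcal/mol. Among the 115 steps of its class computed alike the median move is -2.0 kcal/mol; between -3.6 kcal/mol and -1.0 kcal/mol lie eight of ten: this step lies inside that span. The barrier at B3LYP/def2-SVP with the class's median added came within 1.6 kcal/mol of the barrier at B3LYP-D3(BJ)/def2-SVP in eight of ten or more of these steps: allow for as much on a next step of the class. If nothing is added, this step's barrier at B3LYP/def2-SVP is 1.8 kcal/mol off the one at B3LYP-D3(BJ)/def2-SVP; the class's median added gives a sum of 9.7 kcal/mol, 0.2 kcal/mol away: within the allowance. The 115 steps counted include this step.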